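The two reactions, `C/[N:6]=[C:3](N)/[C:5](C)=[CH:8]\C>>C[N:6]1[C:3](N)=[C:5](C)[CH:8]1C` and `C/[N:6]=[C:3](N)/[C:5](C)=[C:8](\C)N>>C[N:6]1[C:3](N)=[C:5](C)[C:8]1(C)N`, share one skeleton. N6 is double-bonded to C3 and bears a methyl group. C3 bears an amino group and is joined to C5, which bears a methyl group and is double-bonded to C8. In the product N6 and C8 are bonded to each other, and the drawn molecule holds a ring of four atoms. C8-N6 forms. C5-C8 drops to a single bond, C3-C5 rises to a double bond, and C3-N6 drops to a single bond. C8 carries a methyl group in both members. What varies is the other group on C8: a hydrogen in `C/C=C(C)\C(N)=N\C`, an amino group in `C/N=C(N)/C(C)=C(\C)N`. The change therefore sits directly on an atom that receives the new bond.

The forecaster reasoned that a closure of this kind would be demanding wherever the two termini cannot tolerate separated charge at the saddle point. It reasoned that an amino group on C8 would let that carbon carry partial positive charge. In the forecaster's view the amino group on C3 would do the same service for negative charge on N6, which is mistaken: as a π donor, that group pushes electron density onto N6 rather than stabilising negative charge there. The forecaster thought that the terminal amino group would also raise the occupied orbital that feeds the new bond. Against this the forecaster argued that the amino reactant would give up its enamine conjugation, but it judged this cost to weigh little at the saddle point. The hydrogen member, with nothing of the kind on C8, was expected to have the higher barrier of the two.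

Before any energy is quoted, the convention: what follows is electronic energy at B3LYP-D3/TZVP in the gas phase wherever nothing else is named, with each barrier counted from the reactant as the data set optimised it on its own. The energies are the RGD1 data set's own, at B3LYP-D3/TZVP; the set assigned each saddle point to its reaction with a trained classifier and reports no path followed from any of them at a DFT level; bond orders and charges are ours, at B3LYP-D3(BJ)/def2-SVP on the data set's geometries. On which member comes first, the blind forecast that the amino member would have the lower barrier holds: the barrier in electronic energy at B3LYP-D3/TZVP in the gas phase (above the reactant as the data set optimised it on its own) for the amino member, 33.6 kcal/mol, is lower than that for the hydrogen member, 48.1 kcal/mol. The effect of the one change is this: the barrier in electronic energy at B3LYP-D3/TZVP in the gas phase (above the reactant as the data set optimised it on its own) of the amino member lies 14.5 kcal/mol below that of the hydrogen member. The blind forecast of 5.0 kcal/mol for the gap by which the amino member would lie below the other, both barriers taken in electronic energy at B3LYP-D3/TZVP in the gas phase (above the reactant as the data set optimised it on its own), came out 9.5 kcal/mol too small.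

The next question is what each saddle point looks like, and the bond on the varied carbon is the one to ask about. In both members the reacting atoms form a ring of four atoms at the transition state. For the new bond the optimised structures show that C8-N6 at the transition state of the hydrogen member, 2.06 Å, and that bond at the transition state of the amino member, 2.06 Å, are about the same. On the position of the saddle point between the two sides, the transition state is central in both members. What remains is where the step comes out in energy, and there the reaction energy in electronic energy at B3LYP-D3/TZVP in the gas phase (between the molecules of the two sides, each as the data set optimised it on its own) for the hydrogen member, 20.8 kcal/mol, and that for the amino member, 21.7 kcal/mol, are about the same.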